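Seeing the structures, the first thought goes to the ends that must join in `CC[N+:3](=[CH2:1])[O-:7].CCC(=O)[C:8](C)=[CH2:2]>>CCC(=O)[C@@:8]1(C)[O:7][N:3](CC)[CH2:1][CH2:2]1`. The step drawn here, read from left to right, is a 1,3-dipolar cycloaddition of a nitrone to an alkene. Partner A is `[CH2:1]=[N+:3]([O-:7])CC`, which bears C1, N3 and O7, and partner B is `[CH2:2]=[C:8](C)C(=O)CC`, which bears C2 and C8. In partner A, C1 is a methylene carbon double-bonded to N3, N3 carries an ethyl group and a formal positive charge, and O7 on N3 carries a formal negative charge. In partner B, C2 is the terminal methylene carbon of the double bond, and C8 at its other end bears a methyl group and the propanoyl group. Two bonds form, C1-C2 and O7-C8, and a five-membered ring closes that holds O7, N3, C1, C2 and C8. C1-N3 drops to a single bond, and so does C2-C8. The propanoyl group stays outside the new ring.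

The forecaster reasoned that the nitrone would act as the electron-rich partner toward the electron-poor alkene. It reasoned that the ketone conjugated to the double bond would make C2 the electrophilic site. C1 should therefore attack C2, and that bond should be the more advanced one at the transition state. The forecaster expected O7 to reach C8 with a delay. C8 should be the less electrophilic end, and its methyl and acyl groups should hold that bond back. Both forming bonds would still be long at the transition state, with the carbon-carbon bond distinctly shorter than the carbon-oxygen bond. The forecaster assumed that the loss of translational and rotational freedom would dominate the free energy cost of bringing two molecules together. The methyl group on C8 was thought to add a further cost in the forming ring. The forecaster inferred a value for the barrier from these costs. The forecaster concluded that the pi systems would be only partly reorganised at the saddle point. It concluded that the transition state would be central between the separated reactants and the cyclic product.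

The optimised saddle point has C1-C2 at 2.04 Å at the transition state. The forecast of 2.15 Å for C1-C2 is 0.11 Å longer than the calculated value and counts as a hit. Moving to the oxygen side of the new ring, the same structure has O7-C8 at 2.33 Å. The forecast of 2.45 Å for O7-C8 is 0.12 Å longer than the calculated value and counts as a hit. The closed ring has C1-C2 at 1.54 Å at the product end of the path and O7-C8 at 1.46 Å.

The orbitals of the separated molecules come next. Partner A has the HOMO of partner A at -6.1 eV at B3LYP-D3(BJ)/def2-SVP and the LUMO of partner A at -0.7 eV at B3LYP-D3(BJ)/def2-SVP. Partner B has the HOMO of partner B at -6.8 eV at B3LYP-D3(BJ)/def2-SVP and the LUMO of partner B at -1.5 eV at B3LYP-D3(BJ)/def2-SVP. Pairing the filled orbital of one molecule with the empty orbital of the other, the gap from the HOMO of partner B to the LUMO of partner A at B3LYP-D3(BJ)/def2-SVP, 6.1 eV, is larger than the gap from the HOMO of partner A to the LUMO of partner B at B3LYP-D3(BJ)/def2-SVP, 4.6 eV.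

The energies follow from here. Unless the sentence names something else, read every energy as free energy (low modes after Grimme, 1 M) at ωB97M-V/def2-TZVP on geometries from B3LYP-D3(BJ)/def2-SVP in the gas phase and every barrier as measured from the separated molecules. To reach the saddle point each molecule has to change its shape, and the electronic distortion energy of partner B at B3LYP-D3(BJ)/def2-SVP in the gas phase, 8.5 kcal/mol, is smaller than that of partner A, 13.7 kcal/mol. Against this price stands an electronic interaction energy of -23.8 kcal/mol between the two distorted partners at the transition state at B3LYP-D3(BJ)/def2-SVP in the gas phase. How high is the barrier? One set of structures, the saddle point and the minima on both sides as optimised at B3LYP-D3(BJ)/def2-SVP, gives a barrier in free energy (low modes after Grimme, 1 M) above the separated molecules in the gas phase of 11.5 kcal/mol at B3LYP-D3(BJ)/def2-SVP, 21.0 kcal/mol at B3LYP/6-31G(d), 10.2 kcal/mol at PBE0-D3(BJ)/def2-SVP, 14.1 kcal/mol at ωB97X-D/def2-SVP and 19.1 kcal/mol at ωB97M-V/def2-TZVP. The blind forecast of 25.0 kcal/mol for the barrier in free energy (low modes after Grimme, 1 M) above the separated molecules at ωB97M-V/def2-TZVP//B3LYP-D3(BJ)/def2-SVP in the gas phase lies 5.9 kcal/mol over the calculated value. The step as a whole has a reaction energy that comes to -22.1 kcal/mol in free energy (low modes after Grimme, 1 M) between the separate, relaxed molecules of the two sides at ωB97M-V/def2-TZVP//B3LYP-D3(BJ)/def2-SVP in the gas phase.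

The remaining question is how far the electrons and the bonds have moved at the saddle point. By bond order is meant the Wiberg bond order in the IAO basis, by charge the IAO charge, at B3LYP-D3(BJ)/def2-SVP. Partner A has given up 0.08 e of charge at the transition state, and partner B has taken up 0.08 e of charge at the transition state. The two forming bonds carry a bond order of 0.47 for C1-C2 at the transition state and a bond order of 0.22 for O7-C8. The same structure holds a bond order of 1.33 for C1-N3, a bond order of 1.44 for C2-C8 and a bond order of 1.28 for N3-O7. C1-C2 has covered 47% of the way to its product bond order, and O7-C8 has covered 23% of the way to its product bond order. C1-C2 is further along than O7-C8 at the transition state, with a synchronicity of 0.66 at the transition state. Along the path the bonds change in one stage. On average the two forming bonds stand at 35% of their change in bond order at the transition state. The blind forecast that the transition state would be central does not hold: this is an early transition state.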